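What does this step cost?

The reaction as drawn is `c1c(cc(cc1)Cl)O[C@@H:8](C)C(=O)N(Cc1ccc(Cl)cc1)C[C@@H]1NCCC1.c1ccc2c(c1)C(=O)[N:4](C2=O)[O:6]>>c1(ccc(cc1)Cl)CN(C(=O)[C:8](C)Oc1cccc(c1)Cl)C[C@H]1CCCN1.C1(=O)c2ccccc2C(=O)[N:4]1[OH:6]`.

The reaction is a hydrogen atom transfer to the phthalimide N-oxyl radical.

Which bonds have to change? Comparing the two sides of the drawing, C8-H8 breaks and H8-O6 forms. The hydrogen H8 belongs to the substrate on the left and to the oxygen O6 on the right.

What surrounds the carbon that gives up H8? C8 carries a methyl group, an ether oxygen leading to a chlorinated benzene ring, and the carbonyl carbon of an amide. The amide nitrogen bears a chlorobenzyl group and a pyrrolidinylmethyl group.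

What surrounds the oxygen that receives H8? The phthalimide oxyl has a five-membered ring fused to a benzene ring. O6 is bonded to N4, and N4 is bonded to both carbonyl carbons of that ring.

How long are the two bonds to H8 at the saddle? For the bond on carbon, the computation gives C8-H8 at 1.09 Å at the reactant end of the path. The saddle point shows lengths of 1.23 Å for H8-O6 and 1.33 Å for C8-H8. The new bond to oxygen appears as an H8-O6 distance of 0.97 Å at the end of the path.

What of N4-O6, the bond next to the receiving oxygen? The optimised structures give N4-O6 at 1.25 Å at the path's reactant end, an N4-O6 distance of 1.32 Å in the transition state and an N4-O6 distance of 1.36 Å at the end of the path.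

Now to the opening question of cost. For the energies, gas-phase free energy (298 K, 1 atm, low modes after Grimme) is meant, measured from the complex of the two partners. The origin of geometries and energies is OrbMol v2, which is a neural network potential. The potential approximates ωB97M-V with def2-TZVPD. Electronic energies were corrected by a small network trained on related steps at the potential's target DFT level. The step carries a barrier of 18.3 kcal/mol. The start is one located arrangement of the partners, in one conformer, which need not be the lowest.

Where does the step finish on the energy scale? The calculation places it at a reaction energy that comes to 3.5 kcal/mol from one end of the path to the other, with the products still together as one complex. The drawing leaves out a hydrogen bond from H8 to a bridging oxygen, present at the transition state and at the end. Thermal terms stem from the potential without the correction.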